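`C/[C:2]([C:7]#N)=[C:6](\C)[O:8]O`

Each end of the carbon-carbon double bond carries two groups as drawn: C2 bears a methyl group and a cyano group, attached through its carbon C7, and C6 bears a methyl group and a hydroperoxy group, attached through O8: `C/[C:2]([C:7]#N)=[C:6](\C)[O:8]O>>C[C:2]#[C:6]C.N#[C:7][O:8]O`. This step is classed by the bonds that change in it: a carbon-oxygen bond forms, a carbon-carbon bond breaks, a carbon-oxygen bond breaks and a carbon-carbon double bond becomes a triple bond; the other members are steps that start from one molecule, taken from a public data set and computed anew, that share this pattern. The sorting looks at the changing bonds and at which of them share an atom, at nothing beyond in the molecule; the members hold up to 10 non-hydrogen atoms.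

The reactant is one small open-chain molecule, and neither carbon of its double bond carries a hydrogen. The two methyl groups are drawn on the same side of the double bond, which places C7 and O8 on the other side, each on a neighbouring alkene carbon. C7 ends in a triple bond to nitrogen, and O8 carries a second oxygen, which bears the hydrogen. In this step two bonds break and one forms. C2-C7 breaks, so the cyano carbon leaves C2. C6-O8 breaks, so the hydroperoxy group leaves C6. O8-C7 forms, and C6-C2 rises to a triple bond. At the saddle point the reacting atoms form a ring of four atoms: C2, C6, O8 and C7. One molecule gives two. In the four-carbon alkyne, C2 and C6 are joined by the new triple bond and each bears one methyl group. In the second product, C7 bears nitrogen and O8, and O8 bears C7 and the hydroxyl oxygen.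

B3LYP-D3(BJ)/def2-SVP for energies, geometries and harmonic frequencies alike, an ideal gas at 298.15 K and 1 atm; in this class one molecule passes through the saddle point, and barriers count from the minimum at the reactant end of the path. Zero-point energy, thermal enthalpy and entropy all change on the way up; the first two changes, and minus the temperature times the third, make the electronic barrier a free energy of activation. This step's barrier: 85.5 kcal/mol in electronic energy, 82.9 kcal/mol in free energy; the correction is -2.6 kcal/mol. Four in five of 78 counted steps of the class show a correction from -4.5 kcal/mol to -2.0 kcal/mol, median -3.0 kcal/mol; this step's correction lies inside that range. The rule to carry over: electronic barrier less 3.0 kcal/mol gives the barrier in free energy, within 1.5 kcal/mol for at least four in five counted steps. Here: 85.5 kcal/mol less 3.0 kcal/mol leaves 82.5 kcal/mol, against 82.9 kcal/mol computed: 0.4 kcal/mol apart, inside the margin.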